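`C/[N:1]=[C:8](\N)[C:6](C)(C)[C:3]#N`

Two bonds carry this step, and both have to be named before any number is worth asking for. N1-C3 forms and C6-C3 breaks: the cyano group leaves the quaternary carbon C6 and arrives on the imine nitrogen N1. The whole reaction is `C/[N:1]=[C:8](\N)[C:6](C)(C)[C:3]#N>>C[N:1]([C:3]#N)[C:8](N)=[C:6](C)C`. In the reactant `C/[N:1]=[C:8](\N)[C:6](C)(C)[C:3]#N`, C8 stands between N1 and C6, bears an amino group, and is drawn with a double bond to N1. In the product `C[N:1]([C:3]#N)[C:8](N)=[C:6](C)C`, that double bond is drawn between C8 and C6 instead. C6-C8 rises to a double bond, and C8-N1 drops to a single bond. C3 travels from one neighbour of C8 to the other. At the saddle point the reacting atoms N1, C8, C6 and C3 form a ring of four atoms.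

What has to be fixed before an energy means anything? The convention comes next: unless something else is named, an energy here is an electronic energy at B3LYP-D3(BJ)/def2-SVP in the gas phase, and a barrier is counted from the minimum at the reactant end of the path. The saddle point and the minima on both sides were optimised there, and every other level named below is a single point on those structures.

How high is the climb at the geometry's own level? For the migration of the cyano group the calculation finds a barrier of 53.7 kcal/mol in electronic energy above the minimum at the reactant end of the path at B3LYP-D3(BJ)/def2-SVP in the gas phase. Where does the path end? At the product minimum there is a reaction energy in electronic energy between the minima at the two ends of the path at B3LYP-D3(BJ)/def2-SVP in the gas phase that comes to 9.5 kcal/mol.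

What does a second level make of the same structures? The single points yield a barrier of 59.9 kcal/mol in electronic energy above the minimum at the reactant end of the path at M06-2X/def2-TZVP//B3LYP-D3(BJ)/def2-SVP in the gas phase. As for the shift, in electronic energy in the gas phase, the change from B3LYP-D3(BJ)/def2-SVP to M06-2X/def2-TZVP//B3LYP-D3(BJ)/def2-SVP raises the barrier, counted from the minimum at the reactant end of the path, by 6.2 kcal/mol. The two ends of the path are then separated by a reaction energy in electronic energy between the minima at the two ends of the path at M06-2X/def2-TZVP//B3LYP-D3(BJ)/def2-SVP in the gas phase that comes to 12.1 kcal/mol.

And the third level? Here the cyano shift comes with a barrier of 59.8 kcal/mol in electronic energy above the minimum at the reactant end of the path at ωB97M-V/def2-TZVP//B3LYP-D3(BJ)/def2-SVP in the gas phase. Against the geometry's own level, in electronic energy in the gas phase, the change from B3LYP-D3(BJ)/def2-SVP to ωB97M-V/def2-TZVP//B3LYP-D3(BJ)/def2-SVP raises the barrier, counted from the minimum at the reactant end of the path, by 6.1 kcal/mol. What remains to ask is the energy between the end points, and the computed answer is a reaction energy in electronic energy between the minima at the two ends of the path at ωB97M-V/def2-TZVP//B3LYP-D3(BJ)/def2-SVP in the gas phase that comes to 14.1 kcal/mol.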